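`CC(C)[S@:3](=[O:7])[S:9][CH2:6]c1ccccc1Cl`

The starting material has an isopropyl group on S3, and that same sulfur also holds O7 and S9: `CC(C)[S@:3](=[O:7])[S:9][CH2:6]c1ccccc1Cl`. S9 leads on to C6, a benzylic carbon that carries H6 and a benzene ring, and the ring has a chlorine on the carbon next to the point of attachment. The whole step as drawn is `CC(C)[S@:3](=[O:7])[S:9][CH2:6]c1ccccc1Cl>>CC(C)[S:3][OH:7].Clc1ccccc1[CH:6]=[S:9]`.

Reading the drawing as a chemist would, H6 moves from carbon to oxygen. The H6-O7 bond forms, while H6-C6 and S9-S3 break. C6-S9 rises to a double bond, and S3-O7 drops to a single bond. H6, O7, S3, S9 and C6 make up a ring of five atoms at the transition state. The two products are the sulfenic acid `CC(C)SO` and the thiocarbonyl compound `S=Cc1ccccc1Cl`.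

The step drawn here, read from left to right, is a syn elimination of a thiosulfinate over five centres, giving a thiocarbonyl compound and a sulfenic acid.

The forecaster reasoned that the new oxygen-hydrogen bond was strong, but that the sulfur-sulfur bond given up was weak. It thought the carbon-sulfur pi bond was a poor gain, and that the loss of the polarized sulfur-oxygen link would cost something too. The forecaster concluded that the step had to run uphill. From the structures one would also expect the weak sulfur-sulfur bond and the aryl group to ease the barrier.

So how high is the climb? Unless something else is named, barriers are counted from the reactant at its lowest located minimum and given in electronic energy, in the gas phase, at ωB97M-V/def2-TZVP//B3LYP-D3(BJ)/def2-SVP. For this saddle point the calculation has a barrier of 26.4 kcal/mol above the reactant at its lowest located minimum, in electronic energy at ωB97M-V/def2-TZVP//B3LYP-D3(BJ)/def2-SVP in the gas phase. The blind forecast of 28.0 kcal/mol for the barrier in electronic energy above the reactant at its lowest located minimum at ωB97M-V/def2-TZVP//B3LYP-D3(BJ)/def2-SVP in the gas phase lies 1.6 kcal/mol over the calculated value and counts as a hit.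

That is the bare electronic figure, and other kinds of energy can be read for the same structures. With zero-point energy included, the step has a barrier of 22.9 kcal/mol above the reactant at its lowest located minimum, in electronic energy with zero-point energy at ωB97M-V/def2-TZVP//B3LYP-D3(BJ)/def2-SVP in the gas phase. Enthalpy comes next, with a barrier of 22.7 kcal/mol above the reactant at its lowest located minimum, in enthalpy at ωB97M-V/def2-TZVP//B3LYP-D3(BJ)/def2-SVP in the gas phase. The harmonic free energy gives a barrier of 22.6 kcal/mol above the reactant at its lowest located minimum, in free energy (harmonic, 1 atm) at ωB97M-V/def2-TZVP//B3LYP-D3(BJ)/def2-SVP in the gas phase. Treating the low modes after Grimme gives a barrier of 22.9 kcal/mol above the reactant at its lowest located minimum, in free energy (low modes after Grimme, 1 atm) at ωB97M-V/def2-TZVP//B3LYP-D3(BJ)/def2-SVP in the gas phase. For comparison, at B3LYP-D3(BJ)/def2-SVP in the gas phase, free energy (harmonic, 1 atm) in place of electronic energy lowers the barrier, counted from the reactant at its lowest located minimum, by 3.8 kcal/mol.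

The standard state of a free energy for dissolved molecules is the concentration to which each species is referred, as a rule the molar one. On that footing the harmonic treatment gives a barrier of 22.6 kcal/mol above the reactant at its lowest located minimum, in free energy (harmonic, 1 M) at ωB97M-V/def2-TZVP//B3LYP-D3(BJ)/def2-SVP in the gas phase. The treatment of low modes gives a barrier of 22.9 kcal/mol above the reactant at its lowest located minimum, in free energy (low modes after Grimme, 1 M) at ωB97M-V/def2-TZVP//B3LYP-D3(BJ)/def2-SVP in the gas phase.

The structures can stay put while the method changes: one set of structures, the saddle point and the minima on both sides as optimised at B3LYP-D3(BJ)/def2-SVP, gives a barrier in electronic energy above the reactant at its lowest located minimum in the gas phase of 15.7 kcal/mol at B3LYP-D3(BJ)/def2-SVP, 20.2 kcal/mol at B3LYP-D3(BJ)/6-31G(d), 20.7 kcal/mol at M06-2X/6-311+G(d,p), 21.0 kcal/mol at M06-2X/6-31G(d) and 26.4 kcal/mol at ωB97M-V/def2-TZVP. Each change of method can also be read on its own against the level of the geometry. Going from B3LYP-D3(BJ)/def2-SVP to B3LYP-D3(BJ)/6-31G(d)//B3LYP-D3(BJ)/def2-SVP, in electronic energy in the gas phase, raises the barrier, counted from the reactant at its lowest located minimum, by 4.5 kcal/mol. Going from B3LYP-D3(BJ)/def2-SVP to M06-2X/6-31G(d)//B3LYP-D3(BJ)/def2-SVP, in electronic energy in the gas phase, raises the barrier, counted from the reactant at its lowest located minimum, by 5.3 kcal/mol. Going from B3LYP-D3(BJ)/def2-SVP to M06-2X/6-311+G(d,p)//B3LYP-D3(BJ)/def2-SVP, in electronic energy in the gas phase, raises the barrier, counted from the reactant at its lowest located minimum, by 5.0 kcal/mol.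

That leaves the far end of the path. The step shows a reaction energy of 17.5 kcal/mol between the minima at the two ends of the path, in electronic energy at ωB97M-V/def2-TZVP//B3LYP-D3(BJ)/def2-SVP in the gas phase. The geometry's own level shows a reaction energy of 6.1 kcal/mol between the minima at the two ends of the path, in electronic energy at B3LYP-D3(BJ)/def2-SVP in the gas phase. The two products show a reaction energy of 21.4 kcal/mol between the separate, relaxed molecules of the two sides, in electronic energy at ωB97M-V/def2-TZVP//B3LYP-D3(BJ)/def2-SVP in the gas phase. The blind forecast of 14.0 kcal/mol for the reaction energy in electronic energy between the separate, relaxed molecules of the two sides at ωB97M-V/def2-TZVP//B3LYP-D3(BJ)/def2-SVP in the gas phase lies 7.4 kcal/mol under the calculated value.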